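`CC(C)(C)[CH2:7][CH2:3][O:4][CH:6]=[O:5]`

Six atoms make up the ring in which the bonds change at the saddle point: H7, C7, C3, O4, C6 and O5. The reactant `CC(C)(C)[CH2:7][CH2:3][O:4][CH:6]=[O:5]` is a formate ester whose alkyl chain carries a tert-butyl group on C7, and C7 also holds the hydrogen H7 that is to be moved. Read from the drawn structures, the step is `CC(C)(C)[CH2:7][CH2:3][O:4][CH:6]=[O:5]>>CC(C)(C)[CH:7]=[CH2:3].[O:4]=[CH:6][OH:5]`. The H7-C7 bond breaks and the C3-O4 bond breaks, while the H7-O5 bond forms. Between the carbon atoms, C7-C3 rises to a double bond, which gives the alkene `C=CC(C)(C)C`. Within the formate unit the two oxygen atoms exchange their roles: O4-C6 rises to a double bond, C6-O5 drops to a single bond, and the fragment leaves as `O=CO`.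

The saddle point and the minima on both sides of it were optimised at B3LYP-D3(BJ)/def2-SVP in the gas phase. Every other level discussed below is a single point on those structures. Two things are open for this case. How high is the barrier at the level of the geometries, and what does each of the other levels give for it? By how much does each of them differ from the level of the geometries? What follows concerns these levels and this one saddle point, and nothing beyond them.

As to convention, energies are given in electronic energy at B3LYP-D3(BJ)/def2-SVP in the gas phase, unless something else is named, and a barrier is counted from the reactant at its lowest located minimum. For the level of the geometries, the calculation finds a barrier in electronic energy above the reactant at its lowest located minimum at B3LYP-D3(BJ)/def2-SVP in the gas phase that comes to 47.9 kcal/mol. Taking the remaining levels by name, the series begins with a barrier in electronic energy above the reactant at its lowest located minimum at B3LYP/6-31G(d)//B3LYP-D3(BJ)/def2-SVP in the gas phase that comes to 51.0 kcal/mol. With the dispersion term included in the level's name, the same structures yield a barrier in electronic energy above the reactant at its lowest located minimum at B3LYP-D3(BJ)/6-31G(d)//B3LYP-D3(BJ)/def2-SVP in the gas phase that comes to 50.0 kcal/mol. The next entry is a barrier in electronic energy above the reactant at its lowest located minimum at B3LYP-D3(BJ)/def2-TZVP//B3LYP-D3(BJ)/def2-SVP in the gas phase that comes to 46.9 kcal/mol. The last level of the series gives a barrier in electronic energy above the reactant at its lowest located minimum at ωB97X-D/def2-TZVP//B3LYP-D3(BJ)/def2-SVP in the gas phase that comes to 51.8 kcal/mol.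

The reaction energies form a separate set. The computed value at the level of the geometries is a 20.0 kcal/mol reaction energy in electronic energy between the separate, relaxed molecules of the two sides at B3LYP-D3(BJ)/def2-SVP in the gas phase. Next in the order of names stands an 18.8 kcal/mol reaction energy in electronic energy between the separate, relaxed molecules of the two sides at B3LYP/6-31G(d)//B3LYP-D3(BJ)/def2-SVP in the gas phase. It is succeeded by a 23.2 kcal/mol reaction energy in electronic energy between the separate, relaxed molecules of the two sides at B3LYP-D3(BJ)/6-31G(d)//B3LYP-D3(BJ)/def2-SVP in the gas phase. Then comes a 14.4 kcal/mol reaction energy in electronic energy between the separate, relaxed molecules of the two sides at B3LYP-D3(BJ)/def2-TZVP//B3LYP-D3(BJ)/def2-SVP in the gas phase. The set closes with a 17.0 kcal/mol reaction energy in electronic energy between the separate, relaxed molecules of the two sides at ωB97X-D/def2-TZVP//B3LYP-D3(BJ)/def2-SVP in the gas phase.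

There remain the shifts of the barrier, taken in the same order of levels. Set against B3LYP-D3(BJ)/def2-SVP, B3LYP/6-31G(d)//B3LYP-D3(BJ)/def2-SVP raises the barrier, counted from the reactant at its lowest located minimum, by 3.1 kcal/mol, both in electronic energy in the gas phase. Set against B3LYP-D3(BJ)/def2-SVP, B3LYP-D3(BJ)/6-31G(d)//B3LYP-D3(BJ)/def2-SVP raises the barrier, counted from the reactant at its lowest located minimum, by 2.1 kcal/mol, both in electronic energy in the gas phase. Set against B3LYP-D3(BJ)/def2-SVP, ωB97X-D/def2-TZVP//B3LYP-D3(BJ)/def2-SVP raises the barrier, counted from the reactant at its lowest located minimum, by 3.9 kcal/mol, both in electronic energy in the gas phase.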